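`CO[c:5]1[cH:4][cH:3]o[cH:2]1.O=C(C(F)(F)F)[CH:9]=[CH2:8]`

Bonds to be made: C3-C8 forms and C2-C9 forms. C3 and C2 are the two ring carbons next to the oxygen of the furan `CO[c:5]1[cH:4][cH:3]o[cH:2]1`, and C5, the neighbour of C2, carries the methoxy group. C8 is the methylene end of the enone `[CH2:8]=[CH:9]C(=O)C(F)(F)F`; C9 is the carbon that bears the trifluoroacetyl group. Inside the furan, C3-C4 drops to a single bond, C5-C2 drops to a single bond, and C4-C5 rises to a double bond. On the enone side, C8-C9 drops to a single bond. The product is the oxygen-bridged bicycle `CO[C:5]1=[CH:4][C@H:3]2[CH2:8][C@H:9](C(=O)C(F)(F)F)[C@@H:2]1O2`, with the methoxy group still on C5 of the remaining double bond. With labels, for later: `CO[c:5]1[cH:4][cH:3]o[cH:2]1.O=C(C(F)(F)F)[CH:9]=[CH2:8]>>CO[C:5]1=[CH:4][C@@H:3]2O[C@H:2]1[C@@H:9](C(=O)C(F)(F)F)[CH2:8]2`.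

At the saddle point the reacting atoms C2, C5, C4, C3, C8 and C9 form a ring of six atoms. The approach is exo and the enone is s-cis.

Note on how the numbers were obtained: the saddle point and the minima on both sides were optimised at B3LYP-D3(BJ)/def2-SVP, and each of the other levels is a single point on those geometries. Convention for everything below: the level is B3LYP-D3(BJ)/def2-SVP in the gas phase and the energies are given in electronic energy, unless something else is named; a barrier is counted from the separated molecules.

Questions to myself. How high is the barrier at the geometry's own level? What does each change of level do to it?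

Shifts, taken in a fixed order of levels. To start, in electronic energy in the gas phase, the change from B3LYP-D3(BJ)/def2-SVP to PBE0-D3(BJ)/def2-SVP//B3LYP-D3(BJ)/def2-SVP lowers the barrier, counted from the separated molecules, by 3.1 kcal/mol. Next, in electronic energy in the gas phase, the change from B3LYP-D3(BJ)/def2-SVP to PBE0-D3(BJ)/def2-TZVP//B3LYP-D3(BJ)/def2-SVP moves the barrier, counted from the separated molecules, by 0.0 kcal/mol, which counts as about the same. Then, in electronic energy in the gas phase, the change from B3LYP-D3(BJ)/def2-SVP to ωB97M-V/def2-TZVP//B3LYP-D3(BJ)/def2-SVP raises the barrier, counted from the separated molecules, by 6.0 kcal/mol. And for the remaining level, in electronic energy in the gas phase, the change from B3LYP-D3(BJ)/def2-SVP to ωB97X-D/6-311+G(d,p)//B3LYP-D3(BJ)/def2-SVP raises the barrier, counted from the separated molecules, by 4.9 kcal/mol.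

Now the barriers themselves in that order: the barrier in electronic energy above the separated molecules in the gas phase, always with the saddle point and the minima on both sides as optimised at B3LYP-D3(BJ)/def2-SVP, comes to 6.7 kcal/mol at B3LYP-D3(BJ)/def2-SVP, 3.6 kcal/mol at PBE0-D3(BJ)/def2-SVP, 6.7 kcal/mol at PBE0-D3(BJ)/def2-TZVP, 12.7 kcal/mol at ωB97M-V/def2-TZVP and 11.7 kcal/mol at ωB97X-D/6-311+G(d,p).

Reaction energies, kept apart from the barriers. The geometry's own level has a reaction energy in electronic energy between the separate, relaxed molecules of the two sides at B3LYP-D3(BJ)/def2-SVP in the gas phase that comes to -15.5 kcal/mol. The single points then come out with a reaction energy in electronic energy between the separate, relaxed molecules of the two sides at PBE0-D3(BJ)/def2-SVP//B3LYP-D3(BJ)/def2-SVP in the gas phase that comes to -24.9 kcal/mol. After that comes a reaction energy in electronic energy between the separate, relaxed molecules of the two sides at PBE0-D3(BJ)/def2-TZVP//B3LYP-D3(BJ)/def2-SVP in the gas phase that comes to -21.1 kcal/mol. The next entry is a reaction energy in electronic energy between the separate, relaxed molecules of the two sides at ωB97M-V/def2-TZVP//B3LYP-D3(BJ)/def2-SVP in the gas phase that comes to -19.5 kcal/mol. My notes close with a reaction energy in electronic energy between the separate, relaxed molecules of the two sides at ωB97X-D/6-311+G(d,p)//B3LYP-D3(BJ)/def2-SVP in the gas phase that comes to -19.4 kcal/mol.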